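Which groups sit on or next to the reacting atoms? In `CC[C:9](=[CH2:2])[CH:8]=[O:1]`, O1 is double-bonded to C8, C8 is joined to C9, C9 carries the ethyl group, and C9 is double-bonded to the methylene end C2. In `C1C[CH:6]=[CH:3]O1`, a ring of five atoms, C3 is double-bonded to C6; C3 bears the ring oxygen and C6 bears a ring methylene.

What has to be known next is which atoms can pair. There are two answers. In one, C2-C6 forms and O1-C3 forms: `CC[C:9](=[CH2:2])[CH:8]=[O:1].C1C[CH:6]=[CH:3]O1>>CC[C:9]1=[CH:8][O:1][C@H:3]2OCC[C@H:6]2[CH2:2]1`. In the other, C2-C3 forms and O1-C6 forms: `CC[C:9](=[CH2:2])[CH:8]=[O:1].C1C[CH:6]=[CH:3]O1>>CC[C:9]1=[CH:8][O:1][C@@H:6]2CCO[C@@H:3]2[CH2:2]1`. Each pairing comes under two names. Path 1 is endo and path 2 is exo in the pairing of C2 with C6, while path 3 is endo and path 4 is exo in the pairing of C2 with C3. On all four paths the reacting atoms form a ring of six atoms at the transition state. C9-C8 rises to a double bond, and C2-C9, C8-O1 and C3-C6 each drop to a single bond.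

Can the structures alone rank these four? The forecaster reasoned that the oxygen on C3 would push electron density onto C6. The forecaster expected C6 to be the nucleophilic end and C3 to be the end able to stabilize positive character. It reasoned that the methylene C2 would be the electron-poor end and O1 the nucleophilic end. The matched pairing should then join C2 to C6 and O1 to C3, with C3 placed between two oxygens. The forecaster thought that joining C2 to C3 and O1 to C6 would oppose the natural polarization; paths 3 and 4 should therefore have clearly higher barriers. Within each pairing the endo path should lie below the exo path, and the cost of the mismatched pairing should outweigh that difference. The expected order of barriers would run path 1, path 2, path 3, path 4.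

Now the barriers. The level is ωB97M-V/def2-TZVP//B3LYP-D3(BJ)/def2-SVP in the gas phase and the energies are given in electronic energy, unless something else is named; a barrier is counted from the separated molecules. The blind forecast that the barriers would rise in the order path 1, path 2, path 3 and path 4 holds as far as the calculation tells them apart: in rising order of the barrier in electronic energy above the separated molecules at ωB97M-V/def2-TZVP//B3LYP-D3(BJ)/def2-SVP in the gas phase: path 1, 21.2 kcal/mol; path 2, 22.5 kcal/mol; path 4, 28.4 kcal/mol, and path 3, 28.9 kcal/mol, about the same.

How wide is the gap inside the pairing of C2 with C6? The barrier in electronic energy above the separated molecules at ωB97M-V/def2-TZVP//B3LYP-D3(BJ)/def2-SVP in the gas phase of path 1 lies 1.3 kcal/mol below that of path 2. Path 1 is favoured over path 2, of the paths computed. And across the two pairings? The calculation has it that the barrier in electronic energy above the separated molecules at ωB97M-V/def2-TZVP//B3LYP-D3(BJ)/def2-SVP in the gas phase of path 1 lies 7.7 kcal/mol below that of path 3. Beside that stands path 4: the barrier in electronic energy above the separated molecules at ωB97M-V/def2-TZVP//B3LYP-D3(BJ)/def2-SVP in the gas phase of path 4 lies 7.2 kcal/mol above that of path 1.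

Next come the transition states themselves, and a convention for reading them: by bond order is meant the Wiberg bond order in the IAO basis, by charge the IAO charge, at B3LYP-D3(BJ)/def2-SVP. How far have the new bonds come? The transition state is early in all four paths. On average the two forming bonds stand at 34% of their change in bond order at the transition state of path 1, and on average the two forming bonds stand at 34% of their change in bond order at the transition state of path 2. In the other pairing, on average the two forming bonds stand at 38% of their change in bond order at the transition state of path 3, and on average the two forming bonds stand at 39% of their change in bond order at the transition state of path 4.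

Do the two new bonds of a path keep pace? At the transition state of path 1, O1-C3 is less advanced than C2-C6, and C2-C6 is further along than O1-C3 at the transition state of path 2. C2-C3 is further along than O1-C6 at the transition state of path 3. Is there one measure for all four? In rising order of the synchronicity at the transition state: path 1, 0.56, and path 2, 0.60, about the same; path 3, 0.80, and path 4, 0.84, about the same.

O1 takes up a new bond on every path, and the next thing to ask is what charge it carries there. In rising order of the charge on O1 at the transition state: path 1, -0.48 e, and path 2, -0.47 e, about the same; path 3, -0.44 e, and path 4, -0.44 e, about the same. Does the charge on O1 go along with the barrier here? Among the four paths, in every pair that differs in both, the lower barrier in electronic energy above the separated molecules at ωB97M-V/def2-TZVP//B3LYP-D3(BJ)/def2-SVP in the gas phase goes with the more negative charge on O1 at the transition state; in one further pair the barrier differs though that charge does not.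

Now the reaction energies. In rising order of the reaction energy in electronic energy between the separate, relaxed molecules of the two sides at ωB97M-V/def2-TZVP//B3LYP-D3(BJ)/def2-SVP in the gas phase: path 1, -32.8 kcal/mol, and path 2, -32.8 kcal/mol, about the same; path 3, -28.5 kcal/mol, and path 4, -28.5 kcal/mol, about the same. Does the reaction energy go along with the barrier here? Among the four paths, in every pair that differs in both, the lower barrier in electronic energy above the separated molecules at ωB97M-V/def2-TZVP//B3LYP-D3(BJ)/def2-SVP in the gas phase goes with the lower reaction energy between the separate, relaxed molecules of the two sides; in one further pair the barrier differs though the reaction energy does not.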